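`N#C[C:1]#[N+:3][O-:9].CN(C)/[CH:8]=[CH:6]/C=O`

Ring of the step: at the saddle point the reacting atoms C1, N3, O9, C8 and C6 form a ring of five atoms, and the reaction as drawn is `N#C[C:1]#[N+:3][O-:9].CN(C)/[CH:8]=[CH:6]/C=O>>CN(C)[C@@H:8]1[O:9][N:3]=[C:1](C#N)[C@H:6]1C=O`. At that saddle point the formyl group on C6 is s-cis to the reacting C6-C8 double bond.

Reading the left side now. One partner is an unbranched chain: a cyano group on C1, a triple bond from C1 to N3, and O9 on N3, with a formal plus on N3 and a formal minus on O9. That makes it a nitrile oxide. The other partner is an alkene with a dimethylamino group on C8 and a formyl group on C6, the two groups drawn trans across the double bond. C6 and C8 each carry one hydrogen.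

Three ring atoms come from the chain and two from the alkene. The ends of the three-atom unit are C1 and O9, and the right side of the reaction shows where each one goes: C1 bonds to C6, the carbon with the formyl group, and O9 bonds to C8, the carbon with the amino group. So C1-C6 forms and O9-C8 forms, two new bonds in the same step. C6-C8 drops to a single bond. C1-N3 is triple on the left and double on the right. Both formal charges are gone in the product.

The product has a five-membered ring, running O9, N3, C1, C6, C8 and back to O9. Every atom of both partners is still there. C8 now carries both a nitrogen and an oxygen, and C6 and C8 are stereocentres as drawn.

No structure was relaxed in a solvent: each number there rests on single points at the gas-phase geometries and is set against the gas phase; energies are electronic, at B3LYP-D3(BJ)/def2-SVP, the barrier counted from the complex of the two partners; 0.5 kcal/mol or less counts as about the same. The calculation finds a barrier of 13.8 kcal/mol in the gas phase. C1 carries the cyano group on both sides of the reaction. In the conductor-like model acetonitrile lowers the barrier by 3.2 kcal/mol and toluene lowers it by 1.8 kcal/mol. C8 carries the dimethylamino group on both sides. In SMD acetonitrile lowers the barrier by 3.3 kcal/mol and toluene lowers it by 1.2 kcal/mol. C6 carries the formyl group on both sides. Between the conductor-like model and SMD the barrier differs most for toluene: by 0.6 kcal/mol, SMD's being the higher. N3-O9 is drawn single on both sides. By charge is meant the IAO charge. The labelled atoms are C1, N3 and O9 of the chain and C6 and C8 of the alkene, and at them C1-C6 and O9-C8 form, C6-C8 drops to a single bond, and C1-N3 is drawn triple on the left and double on the right. At the transition state the labelled atoms bear 0.13 e less charge, signs aside, than at the reactant end of the path. Take 100 steps computed alike whose labelled atoms bear over 0.10 e less charge, signs aside, at the transition state: acetonitrile in the conductor-like model lowers the barrier in 31 of them, leaves it about the same in 37 and raises it in 32; this step is among the 31 with the lower barrier; in SMD acetonitrile lowers this step's barrier.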